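We start with what stands on the board: `C[C:6](C#N)=[CH2:9].FC(F)(F)[C:2](=[O:7])[O:8][OH:4]>>C[C@@:6]1(C#N)[CH2:9][O:4]1.FC(F)(F)[C:2]([OH:7])=[O:8]`. In the alkene, C6 carries a methyl group and a cyano group, and C9 is a plain methylene end. In the second molecule, the trifluoromethyl group sits on C2, which also holds O7 and O8, and the peroxy link runs from O8 to O4, which carries H4. Now we read across the arrow. C9-O4, C6-O4 and H4-O7 form, while O4-H4 and O4-O8 break. C2-O7 drops to a single bond, O8-C2 rises to a double bond, and C9-C6 drops to a single bond. The first product holds a three-membered ring of two carbons and one oxygen.

The step drawn here, read from left to right, is an epoxidation of an alkene by a peracid (the Prilezhaev reaction).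

We have one set of structures to work with: the saddle point and the minima on both sides are optimised at B3LYP-D3(BJ)/def2-SVP in the gas phase, and every other level is a single point on those structures. How high is the barrier? How much energy does the step release? And how far do these numbers differ from level to level?

What follows is electronic energy at B3LYP-D3(BJ)/def2-SVP in the gas phase wherever nothing else is named, with each barrier counted from the separated molecules. For the saddle point, the calculation gives an 11.4 kcal/mol barrier in electronic energy above the separated molecules at B3LYP-D3(BJ)/def2-SVP in the gas phase. For the whole step, we write down a reaction energy in electronic energy between the separate, relaxed molecules of the two sides at B3LYP-D3(BJ)/def2-SVP in the gas phase that comes to -47.2 kcal/mol.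

We keep those structures and turn to M06-2X/6-311+G(d,p). The saddle point now comes out with a 24.4 kcal/mol barrier in electronic energy above the separated molecules at M06-2X/6-311+G(d,p)//B3LYP-D3(BJ)/def2-SVP in the gas phase. Beside it on the board goes a reaction energy in electronic energy between the separate, relaxed molecules of the two sides at M06-2X/6-311+G(d,p)//B3LYP-D3(BJ)/def2-SVP in the gas phase that comes to -54.7 kcal/mol. Going from B3LYP-D3(BJ)/def2-SVP to M06-2X/6-311+G(d,p)//B3LYP-D3(BJ)/def2-SVP, in electronic energy in the gas phase, raises the barrier, counted from the separated molecules, by 13.0 kcal/mol.

Next is M06-2X/6-31G(d), where the basis set is what differs from the level we just used. Here we have a 25.0 kcal/mol barrier in electronic energy above the separated molecules at M06-2X/6-31G(d)//B3LYP-D3(BJ)/def2-SVP in the gas phase. The step as a whole comes with a reaction energy in electronic energy between the separate, relaxed molecules of the two sides at M06-2X/6-31G(d)//B3LYP-D3(BJ)/def2-SVP in the gas phase that comes to -53.1 kcal/mol. Going from B3LYP-D3(BJ)/def2-SVP to M06-2X/6-31G(d)//B3LYP-D3(BJ)/def2-SVP, in electronic energy in the gas phase, raises the barrier, counted from the separated molecules, by 13.6 kcal/mol.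

A different functional enters with ωB97X-D/6-311+G(d,p), on the basis set of our first single point. The saddle point carries a 19.9 kcal/mol barrier in electronic energy above the separated molecules at ωB97X-D/6-311+G(d,p)//B3LYP-D3(BJ)/def2-SVP in the gas phase. For the whole step, we note a reaction energy in electronic energy between the separate, relaxed molecules of the two sides at ωB97X-D/6-311+G(d,p)//B3LYP-D3(BJ)/def2-SVP in the gas phase that comes to -52.0 kcal/mol. Going from B3LYP-D3(BJ)/def2-SVP to ωB97X-D/6-311+G(d,p)//B3LYP-D3(BJ)/def2-SVP, in electronic energy in the gas phase, raises the barrier, counted from the separated molecules, by 8.5 kcal/mol.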